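`CC(=O)Oc1cc(C)[n:5][c:7]([N:8]=[N+:1]=[N-:6])c1`

What is the barrier of the step below, and which energies can stand for it? The ring nitrogen N5 stands between C7, which carries the azide group, and a ring carbon that carries a methyl group. The ring carbon opposite N5 carries an acetate ester through its oxygen. The reaction as drawn is `CC(=O)Oc1cc(C)[n:5][c:7]([N:8]=[N+:1]=[N-:6])c1>>CC(=O)Oc1cc(C)[n:5]2[c:7](c1)[n:8][n:1][n:6]2`. The step drawn here, read from left to right, is an azide-tetrazole ring closure. One bond forms, N5-N6, between the ring nitrogen and the end nitrogen of the azide. The product carries a five-membered ring fused to the six-membered ring.

The forecaster pictured six electrons shifting through a tight transition state. The forecaster reasoned that the methyl group would make N5 a better nucleophile toward N6. It argued that this should lower the barrier slightly. The forecaster assumed that the azide would lose its delocalization with the ring on closure. It expected the gain of the fused product system to nearly cancel that loss. The methyl group should edge the product slightly downhill.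

To put energies on this step, energies are given in electronic energy at ωB97M-V/def2-TZVP//B3LYP-D3(BJ)/def2-SVP in the gas phase and a barrier is counted from the reactant at its lowest located minimum, unless something else is named. The calculation gives a 19.7 kcal/mol barrier at ωB97M-V/def2-TZVP//B3LYP-D3(BJ)/def2-SVP in the gas phase, in electronic energy, above the reactant at its lowest located minimum. The blind forecast of 23.0 kcal/mol for the barrier in electronic energy above the reactant at its lowest located minimum at ωB97M-V/def2-TZVP//B3LYP-D3(BJ)/def2-SVP in the gas phase was 3.3 kcal/mol too high.

The kind of energy comes next. Zero-point energy is the vibrational energy that a molecule retains even at absolute zero. With it included, the saddle point stands at a 19.2 kcal/mol barrier at ωB97M-V/def2-TZVP//B3LYP-D3(BJ)/def2-SVP in the gas phase, in electronic energy with zero-point energy, above the reactant at its lowest located minimum. Enthalpy brings an 18.6 kcal/mol barrier at ωB97M-V/def2-TZVP//B3LYP-D3(BJ)/def2-SVP in the gas phase, in enthalpy, above the reactant at its lowest located minimum. Free energy gives a 20.0 kcal/mol barrier at ωB97M-V/def2-TZVP//B3LYP-D3(BJ)/def2-SVP in the gas phase, in free energy (harmonic, 1 atm), above the reactant at its lowest located minimum. The treatment of low modes leads to a 19.8 kcal/mol barrier at ωB97M-V/def2-TZVP//B3LYP-D3(BJ)/def2-SVP in the gas phase, in free energy (low modes after Grimme, 1 atm), above the reactant at its lowest located minimum. The other standard state brings a 20.0 kcal/mol barrier at ωB97M-V/def2-TZVP//B3LYP-D3(BJ)/def2-SVP in the gas phase, in free energy (harmonic, 1 M), above the reactant at its lowest located minimum and a 19.8 kcal/mol barrier at ωB97M-V/def2-TZVP//B3LYP-D3(BJ)/def2-SVP in the gas phase, in free energy (low modes after Grimme, 1 M), above the reactant at its lowest located minimum.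

The method is the next variable. Level after level on the same structures (the saddle point and the minima on both sides, from B3LYP-D3(BJ)/def2-SVP), the barrier in electronic energy above the reactant at its lowest located minimum in the gas phase reads 19.9 kcal/mol at B3LYP-D3(BJ)/def2-SVP, 18.0 kcal/mol at B3LYP/6-31G(d), 23.2 kcal/mol at M06-2X/def2-TZVP and 19.7 kcal/mol at ωB97M-V/def2-TZVP. In turn, going from B3LYP-D3(BJ)/def2-SVP to B3LYP/6-31G(d)//B3LYP-D3(BJ)/def2-SVP, in electronic energy in the gas phase, lowers the barrier, counted from the reactant at its lowest located minimum, by 1.9 kcal/mol. Likewise, going from B3LYP-D3(BJ)/def2-SVP to M06-2X/def2-TZVP//B3LYP-D3(BJ)/def2-SVP, in electronic energy in the gas phase, raises the barrier, counted from the reactant at its lowest located minimum, by 3.3 kcal/mol.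

The continuum solvents come last. The barrier, counted from the reactant at its lowest located minimum, falls by 1.3 kcal/mol on the way from the gas phase into a conductor-like polarizable continuum model of acetonitrile, at B3LYP-D3(BJ)/def2-SVP, in electronic energy, and the barrier, counted from the reactant at its lowest located minimum, falls by 2.0 kcal/mol on the way from the gas phase into the SMD (solvation model based on density) continuum model of acetonitrile, at B3LYP-D3(BJ)/def2-SVP, in electronic energy. The barrier, counted from the reactant at its lowest located minimum, moves by 0.6 kcal/mol on the way from the gas phase into a conductor-like polarizable continuum model of toluene, at B3LYP-D3(BJ)/def2-SVP, in electronic energy: the two values count as about the same. For the second model, the barrier, counted from the reactant at its lowest located minimum, falls by 1.3 kcal/mol on the way from the gas phase into the SMD (solvation model based on density) continuum model of toluene, at B3LYP-D3(BJ)/def2-SVP, in electronic energy.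

Where does the step lead? The path ends with a -4.5 kcal/mol reaction energy at ωB97M-V/def2-TZVP//B3LYP-D3(BJ)/def2-SVP in the gas phase, in electronic energy, between the minima at the two ends of the path. The geometry's own method gives a 0.4 kcal/mol reaction energy at B3LYP-D3(BJ)/def2-SVP in the gas phase, in electronic energy, between the minima at the two ends of the path. The calculation also holds a -5.3 kcal/mol reaction energy at ωB97M-V/def2-TZVP//B3LYP-D3(BJ)/def2-SVP in the gas phase, in electronic energy, between the reactant and the product, each at its lowest located minimum. The blind forecast of -2.0 kcal/mol for the reaction energy in electronic energy between the reactant and the product, each at its lowest located minimum at ωB97M-V/def2-TZVP//B3LYP-D3(BJ)/def2-SVP in the gas phase was 3.3 kcal/mol too high.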